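Which bonds change in the step `O=[CH:7][CH:8](O)[CH:1]=[O:9]>>O=[CH:7][O:9]/[CH:1]=[CH:8]/O`, and what barrier does each of three levels of theory give for it?

Start from the drawn reactant. C8 is the middle carbon of a three-carbon chain. It carries a hydroxyl group and a hydrogen, and on either side of it stands a formyl group: C7 with its own oxygen, and C1 with O9. In the product, C7 still carries its doubly bonded oxygen and its hydrogen, yet its neighbour is now O9, and O9 remains joined to C1. C8 keeps the hydroxyl group. The drawing thus demands four changes. C7-O9 forms. C8-C7 breaks. C8-C1 rises to a double bond. C1-O9 drops to a single bond.

The saddle point of this step was located at B3LYP-D3(BJ)/def2-SVP, and the minima on both sides were optimised at that level too. At the saddle point, the reacting atoms C7, C8, C1 and O9 form a ring of four atoms. The levels M06-2X/def2-TZVP and ωB97M-V/def2-TZVP are single points on those same geometries. Three questions are open. What does going from the geometry's own level to each of the others do to the barrier? How high is the barrier at each of the three levels? And how do the two ends of the path lie relative to each other at each level?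

What follows is electronic energy at B3LYP-D3(BJ)/def2-SVP in the gas phase wherever nothing else is named, with each barrier counted from the minimum at the reactant end of the path. Begin with the shifts. In the calculation, going from B3LYP-D3(BJ)/def2-SVP to M06-2X/def2-TZVP//B3LYP-D3(BJ)/def2-SVP, in electronic energy in the gas phase, raises the barrier, counted from the minimum at the reactant end of the path, by 4.3 kcal/mol. With the other single-point level, going from B3LYP-D3(BJ)/def2-SVP to ωB97M-V/def2-TZVP//B3LYP-D3(BJ)/def2-SVP, in electronic energy in the gas phase, raises the barrier, counted from the minimum at the reactant end of the path, by 3.7 kcal/mol.

Now the barriers themselves, level by level. As computed, on the geometries optimised at B3LYP-D3(BJ)/def2-SVP, the saddle point's and those of the minima on both sides, the barrier in electronic energy above the minimum at the reactant end of the path in the gas phase comes to 42.6 kcal/mol at B3LYP-D3(BJ)/def2-SVP, 46.9 kcal/mol at M06-2X/def2-TZVP and 46.3 kcal/mol at ωB97M-V/def2-TZVP.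

There remain the two ends of the path, the reactant with its two formyl groups on one carbon and the product with its carbon-carbon double bond. For the step from `O=CC(O)C=O` to `O=CO/C=C/O`, the calculation has a reaction energy of -4.9 kcal/mol in electronic energy between the minima at the two ends of the path at B3LYP-D3(BJ)/def2-SVP in the gas phase. The next entry is a reaction energy of -4.9 kcal/mol in electronic energy between the minima at the two ends of the path at M06-2X/def2-TZVP//B3LYP-D3(BJ)/def2-SVP in the gas phase. Finally comes a reaction energy of -2.7 kcal/mol in electronic energy between the minima at the two ends of the path at ωB97M-V/def2-TZVP//B3LYP-D3(BJ)/def2-SVP in the gas phase.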